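`CO[C:6]1=[C:9](C(C)(C)C)[CH2:8][C:1](=O)[O:5][CH2:4]1`

The bonds that have to go are C8-C1 and C4-O5, in the reaction `CO[C:6]1=[C:9](C(C)(C)C)[CH2:8][C:1](=O)[O:5][CH2:4]1>>CO[C:6]([C:9](C(C)(C)C)=[CH2:8])=[CH2:4].O=[C:1]=[O:5]`. As drawn, from left to right, this step is a retro-hetero-Diels-Alder loss of carbon dioxide from a 3,6-dihydro-2-pyranone to a diene.

The starting material `CO[C:6]1=[C:9](C(C)(C)C)[CH2:8][C:1](=O)[O:5][CH2:4]1` is a six-membered ring with one oxygen in it. Walk round it from the carbonyl carbon. C1 carries the carbonyl oxygen and is joined to the ring oxygen O5. O5 is joined to C4, a methylene carbon, and C4 is joined to C6. C6 is double-bonded to C9. C9 is joined to C8, another methylene carbon, and C8 is bonded back to C1.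

Now the groups on that ring. C6 carries a methoxy group, and C9 carries a tert-butyl group, so the ring double bond has a substituent at each end. The tert-butyl group stands next door to C8, one end of the bond C8-C1. The methoxy group stands next door to C4, one end of the bond C4-O5. C8 and C4 each carry two hydrogens beyond their ring bonds.

Here is what has to happen to the bonding. C8-C1 breaks, and C4-O5 breaks. These two are the bonds lost in this step, and the ring opens at both of them, so one molecule goes in and two come out. Three bonds that stay in place go up in order: C8-C9 rises to a double bond, C6-C4 rises to a double bond, and O5-C1 rises to a double bond. C9-C6, the double bond of the ring, drops to a single bond.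

The two fragments can be read straight off the drawing. C1 leaves with O5 and the carbonyl oxygen as carbon dioxide `O=C=O`. The four carbons C8, C9, C6 and C4 stay in a row as the open diene `[CH2:4]=[C:6](OC)[C:9](=[CH2:8])C(C)(C)C`, with methylene carbons at both ends, the tert-butyl group on C9 and the methoxy group on C6.

How far have C8-C1 and C4-O5 come at the saddle point of this step?

How far a bond has come means the share that it has made of its change in Wiberg bond order between the path's two ends; energies are electronic, at B3LYP-D3(BJ)/def2-SVP, in the gas phase, counted from the minimum at the reactant end of the path. This step's barrier is 36.2 kcal/mol and its reaction energy -6.8 kcal/mol. At the saddle point C8-C1 measures 1.70 Å (bond order 0.69) and C4-O5 measures 2.18 Å (bond order 0.30). On the mean the two breaking bonds have come 49% of their way at the saddle point; the 409 steps of its class computed alike show a median of 53%, eight of ten between 50% and 56%: this step lies at the lower edge of that span, within a point of its end. These steps split at their median reaction energy, -0.4 kcal/mol: the half with the lower reaction energies has its saddle points at a median of 53%, the other half at 54%: within a point of each other: in this class the two halves do not part; this step is of the half with the lower reaction energies. From class to class: of the 87 classes computed alike, the third whose median reaction energies are the most downhill (-107.9 kcal/mol to -31.5 kcal/mol) has its classes' saddle points at a median of 27%, the middle third 39%, the third at the uphill end (-9.5 kcal/mol to +39.7 kcal/mol) 51%; this step's class, at -0.4 kcal/mol, is of the last third; for related steps textbooks know this direction, the more downhill the earlier the saddle point, as the Hammond postulate. Of every 100 steps of this step's class 0 have the bond in C8-C1's place further along at the saddle point, 100 the one in C4-O5's place, and in 0 the two are level or no call can be made; in this step C4-O5 is the further along. A next step of this step's class has 3 points to allow for around the class's median: eight of ten or more of its steps keep within that.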